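On the left of `CC/[N:1]=[C:8](\C)[O:5][C:4](=O)c1ccccc1F>>CC[N:1]([C:8](C)=[O:5])[C:4](=O)c1ccccc1F`, N1 bears an ethyl group and is drawn double to C8. C8 carries a methyl group and O5, and O5 is joined to C4, the carbonyl carbon of a benzoyl group. The ring of that group has a fluorine on the carbon next to the point of attachment, so the fluorine sits close to C4 in the drawing but on no reacting atom.

Reading across the arrow, N1-C4 forms and O5-C4 breaks, so the benzoyl group passes from oxygen to nitrogen. C8-O5 rises to a double bond and C8-N1 drops to a single bond. On the right, N1 holds three carbon substituents: the ethyl group, the acetyl group built around C8, and the fluorobenzoyl group on C4. The step drawn here, read from left to right, is a Mumm rearrangement.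

The saddle point and the minima on both sides were optimised at B3LYP-D3(BJ)/def2-SVP. The levels M06-2X/def2-TZVP and ωB97X-D/def2-SVP enter as single points on those same structures. How high does the saddle point stand above the reactant? How far does that number differ from one level to the next? The discussion stays with this one saddle point and treats each level by name.

Here the level is B3LYP-D3(BJ)/def2-SVP in the gas phase, energies are told in electronic energy and a barrier is measured from the reactant at its lowest located minimum, save where something else is named. Taking the levels in the order just named, in electronic energy in the gas phase, the change from B3LYP-D3(BJ)/def2-SVP to M06-2X/def2-TZVP//B3LYP-D3(BJ)/def2-SVP raises the barrier, counted from the reactant at its lowest located minimum, by 4.7 kcal/mol. For the second of the single-point levels, in electronic energy in the gas phase, the change from B3LYP-D3(BJ)/def2-SVP to ωB97X-D/def2-SVP//B3LYP-D3(BJ)/def2-SVP moves the barrier, counted from the reactant at its lowest located minimum, by 0.8 kcal/mol: the two values count as about the same.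

Now the barriers themselves. One set of structures, the saddle point and the minima on both sides as optimised at B3LYP-D3(BJ)/def2-SVP, gives a barrier in electronic energy above the reactant at its lowest located minimum in the gas phase of 18.4 kcal/mol at B3LYP-D3(BJ)/def2-SVP, 23.1 kcal/mol at M06-2X/def2-TZVP and 19.2 kcal/mol at ωB97X-D/def2-SVP.

The energy of the whole step is a separate question, since it involves the two minima alone and leaves the saddle point aside. The optimised reactant and product carry a -18.5 kcal/mol reaction energy between the reactant and the product, each at its lowest located minimum, in electronic energy at B3LYP-D3(BJ)/def2-SVP in the gas phase. A single point on each of those minima yields a -15.4 kcal/mol reaction energy between the reactant and the product, each at its lowest located minimum, in electronic energy at M06-2X/def2-TZVP//B3LYP-D3(BJ)/def2-SVP in the gas phase. The remaining single-point level returns a -19.6 kcal/mol reaction energy between the reactant and the product, each at its lowest located minimum, in electronic energy at ωB97X-D/def2-SVP//B3LYP-D3(BJ)/def2-SVP in the gas phase.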